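In `Br[C:5]([CH:2]=[CH2:6])=[CH2:3].C1CC1[CH:9]=[O:4]>>Br[C:5]1=[CH:2][CH2:6][C@H:9](C2CC2)[O:4][CH2:3]1`, a bromine sits on C5, an inner carbon of the diene, and a cyclopropyl ring sits on C9, the aldehyde carbon. As drawn, from left to right, this step is a hetero-Diels-Alder reaction of a diene with a heterodienophile. The diene is `[CH2:6]=[CH:2][C:5](=[CH2:3])Br`. Its four carbons run C3, C5, C2, C6, with a double bond at each end of the chain and the single bond C2-C5 in the middle. The two ends, C3 and C6, are methylene carbons with two hydrogens each. C2 carries one hydrogen, and C5 carries the bromine, which places the halogen on the carbon bonded to C3. The heterodienophile is `[O:4]=[CH:9]C1CC1`, an aldehyde: C9 carries one hydrogen, the cyclopropyl ring and a double bond to O4. Two bonds form in this step, and both join an end of the diene to an end of the carbonyl group. C6-C9 forms between a methylene end and the aldehyde carbon, and C3-O4 forms between the other methylene end and the oxygen. C5-C3 drops to a single bond, C6-C2 drops to a single bond and C9-O4 drops to a single bond. C2-C5 rises to a double bond. At the saddle point the reacting atoms form a ring of six atoms, and the shape is endo. What is new in the product, `Br[C:5]1=[CH:2][CH2:6][C@H:9](C2CC2)[O:4][CH2:3]1`, is a six-membered ring with one oxygen in it: O4 now bears C3 and C9, the bromine stands on the ring double bond at C5, and C9 is a stereocentre bearing the cyclopropyl ring and one hydrogen. Both barriers are electronic energies in the gas phase, counted from the separated molecules, on geometries from B3LYP-D3(BJ)/def2-SVP. Between B3LYP-D3(BJ)/def2-SVP and ωB97M-V/def2-TZVP this step's barrier moves by +4.9 kcal/mol: from 24.4 kcal/mol to 29.3 kcal/mol. Its class, 638 steps computed alike, has a median of +5.2 kcal/mol for that change, with eight of ten from +1.3 kcal/mol to +9.4 kcal/mol: this step lies inside that span. The barrier at B3LYP-D3(BJ)/def2-SVP with the class's median added came within 4.2 kcal/mol of the barrier at ωB97M-V/def2-TZVP in eight of ten or more of these steps: allow for as much on a next step of the class. On this step itself 24.4 kcal/mol with the median added gives 29.6 kcal/mol, 0.3 kcal/mol from the 29.3 kcal/mol at ωB97M-V/def2-TZVP: within that allowance.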